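I look at the drawn structures. In `[CH2:5]=[CH:2]/[CH:1]=[CH:7]\[C:6](=[C:4]=O)OC(C)C` an isopropoxy group sits on C6. In `[CH2:5]=[CH:2]/[CH:1]=[CH:7]\[CH:6]=[C:4]=O` a hydrogen sits there. Everything else is the same. C6 carries C4 with its oxygen on one side and the chain C7, C1, C2, C5 on the other. That chain ends in a methylene group at C5. C4-C5 is the bond that forms, so the chain closes back onto C4 and a ring appears. C4-C6, C1-C7 and C2-C5 drop to single bonds, and C6-C7 and C1-C2 rise to double bonds. The varied group therefore stands next to C4, the atom that takes the new bond. C6 itself takes no new bond.

Now the question: what does this change do to the barrier? The forecaster reasoned that the barrier should depend mainly on how electron-poor C4 is. The forecaster expected the oxygen on C6 to feed lone-pair density toward C4 and blunt its electrophilicity. It reasoned that the same donation should also stabilize the reactant relative to the transition state. It thought that the reactive conformer of the isopropoxy member would be more accessible, and that this would partly cancel the penalty. It concluded that the hydrogen member should have the lower barrier, and it guessed the size of the gap.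

Barriers are counted from the reactant at its lowest located minimum; unless something else is named they are given in electronic energy, in the gas phase, at ωB97M-V/def2-TZVP//B3LYP-D3(BJ)/def2-SVP. On the order of the two members, the blind forecast that the hydrogen member would have the lower barrier does not hold: the barrier in electronic energy above the reactant at its lowest located minimum at ωB97M-V/def2-TZVP//B3LYP-D3(BJ)/def2-SVP in the gas phase for the hydrogen member, 13.8 kcal/mol, is higher than that for the isopropoxy member, 8.5 kcal/mol. The blind forecast of 1.5 kcal/mol for the gap by which the hydrogen member would lie below the other, both barriers taken in electronic energy above the reactant at its lowest located minimum at ωB97M-V/def2-TZVP//B3LYP-D3(BJ)/def2-SVP in the gas phase, came out 6.8 kcal/mol too large. In the calculation, the barrier in electronic energy above the reactant at its lowest located minimum at ωB97M-V/def2-TZVP//B3LYP-D3(BJ)/def2-SVP in the gas phase of the isopropoxy member lies 5.3 kcal/mol below that of the hydrogen member.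

I turn to the two transition states. The bond orders are of Wiberg's kind, in the IAO basis and the charges are IAO charges, at B3LYP-D3(BJ)/def2-SVP. I take the ends of the forming bond one at a time. At C4, the charge on C4 at the transition state of the hydrogen member, 0.40 e, is more positive than that at the transition state of the isopropoxy member, 0.37 e. At C5, the charge on C5 at the transition state of the hydrogen member, -0.33 e, and that at the transition state of the isopropoxy member, -0.32 e, are about the same.

Now I place both saddle points on the path. The transition state is early in both members.

I go on to where the step ends, at the ring products `CC(C)OC1=CC=CCC1=O` and `O=C1C=CC=CC1`. In the calculation, the reaction energy in electronic energy between the separate, relaxed molecules of the two sides at ωB97M-V/def2-TZVP//B3LYP-D3(BJ)/def2-SVP in the gas phase for the isopropoxy member, -36.7 kcal/mol, is lower than that for the hydrogen member, -26.1 kcal/mol.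

I check the barriers once more. The barrier in electronic energy above the reactant at its lowest located minimum at B3LYP-D3(BJ)/def2-SVP in the gas phase for the hydrogen member, 11.3 kcal/mol, is higher than that for the isopropoxy member, 7.3 kcal/mol.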